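Straight off the drawing: one carbon carries a vinyl group, a methyl group, a hydroxyl group and a nitrogen, and that nitrogen also bears a methyl group and the carbonyl carbon of a urea, whose remaining neighbour is an amino group: `C=[CH:4][C:7](C)([OH:1])[N:3](C)[C:6](N)=[O:8]>>C=[CH:4][C:6](N)([OH:8])[N:3](C)[C:7](C)=[O:1]`. This step is classed by the bonds that change in it: a carbon-carbon bond forms, a hydrogen-oxygen bond forms, a carbon-carbon bond breaks, a hydrogen-oxygen bond breaks, a carbon-oxygen single bond becomes a double bond and a carbon-oxygen double bond becomes a single bond; the other members are steps that start from one molecule, taken from two public data sets and computed anew, that share this pattern. The sorting looks at the changing bonds and at which of them share an atom, at nothing beyond in the molecule; the members hold up to 10 non-hydrogen atoms. Now the same atoms by label. The reactant is a urea whose nitrogen N3 links two carbons, C7 and C6. C7 is the carbon with the hydroxyl group: it holds O1, which carries H1, and it holds the vinyl group through C4, the vinyl carbon with one hydrogen and the methylene end beyond it. C6 is the urea carbon, with the amino group and the double bond to O8. N3 stands between these two carbons, and O1, C7, N3, C6 and O8 make one open chain with H1 at its O1 end. The vinyl group changes carbon across N3: C7-C4 breaks and C6-C4 forms. H1 changes oxygen along the chain: O1-H1 breaks and O8-H1 forms. C7-O1 rises to a double bond, and C6-O8 drops to a single bond. At the saddle point six of the seven named atoms form a ring and the remaining one lies outside it. New in the product: C7 is an acetyl carbonyl carbon on N3, and C6 bears the vinyl group, the amino group, N3 and a hydroxyl group made of O8 and the former H1. Geometries from B3LYP-D3(BJ)/def2-SVP; on them electronic energies in the gas phase, barriers from the minimum at the reactant end of the path. Between M06-2X/def2-TZVP and ωB97M-V/def2-TZVP this step's barrier moves by -0.7 kcal/mol: from 76.3 kcal/mol to 75.6 kcal/mol. The 178 steps of its class computed alike show +0.4 kcal/mol in the median for that change, eight of ten between -0.5 kcal/mol and +2.2 kcal/mol: this step lies under the lower end of that span. In the median the class hardly moves, by +0.4 kcal/mol: what matters is the allowance; take the barrier at M06-2X/def2-TZVP of a next step computed alike and add the median of its class; the barrier at ωB97M-V/def2-TZVP should lie within 1.8 kcal/mol of that: it held in eight of ten or more of these steps. This step's own barriers, 76.3 kcal/mol at M06-2X/def2-TZVP and 75.6 kcal/mol at ωB97M-V/def2-TZVP, differ by 0.7 kcal/mol; adding the median gives 76.7 kcal/mol and leaves 1.1 kcal/mol: within the allowance; here the barrier at M06-2X/def2-TZVP taken as it is lies nearer than the sum; that allowance is the span's longer side from the median: a step can lie beyond the end nearer the median and within the allowance. This step belongs to the 178 steps counted.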